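Which groups sit on the reacting atoms? You read them off the drawing: `[CH:5]#[CH:4].CC(=O)OC[S:8][OH:2]>>CC(=O)OC[S@:8]([CH:4]=[CH2:5])=[O:2]`. The step drawn here, read from left to right, is a syn addition of a sulfenic acid to an alkyne over five centres, giving the vinyl sulfoxide. Start with the alkyne, `[CH:5]#[CH:4]`: C4 and C5 each bear one hydrogen and no other group. Now look at its partner, `CC(=O)OC[S:8][OH:2]`. S8 carries O2 and a methylene group, and that methylene is joined through an oxygen to an acetyl group. O2 bears H2. Which bonds change? The O2-H2 bond breaks, the C5-H2 bond forms, and in the same step the C4-S8 bond forms. What is new in the product? C5 now bears two hydrogens, C4 bears S8 and one hydrogen, and C5-C4 is drawn as a double bond. S8 bears O2 as the sulfoxide oxygen and is drawn with a defined configuration. On geometries from B3LYP-D3(BJ)/def2-SVP throughout: electronic energies in the gas phase, with barriers from the separated molecules. At B3LYP/def2-SVP this step's barrier is 19.8 kcal/mol, at B3LYP-D3(BJ)/def2-SVP 14.4 kcal/mol: a move by -5.4 kcal/mol. In its class, 338 steps computed alike, the same change comes to -6.4 kcal/mol in the median and to between -9.1 kcal/mol and -5.1 kcal/mol in eight of ten: this step lies inside that span. What carries over to a next step computed alike is the barrier at B3LYP/def2-SVP plus the class's median, with an allowance of 2.7 kcal/mol, as an estimate of the barrier at B3LYP-D3(BJ)/def2-SVP: in eight of ten cases or more a counted step stayed within the allowance. By themselves this step's two barriers differ by 5.4 kcal/mol; once the median is added the distance is 1.0 kcal/mol (the sum: 13.4 kcal/mol): within the allowance. This step is itself among the 338 steps counted.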